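`CC[N+:2](=[CH2:3])[O-:6].FC(F)(F)[C:7]1=[CH:4]CCC1`

Five atoms make up the ring in which the bonds change: C3, N2 and O6 on one partner, C7 and C4 on the other. As drawn, the reaction is `CC[N+:2](=[CH2:3])[O-:6].FC(F)(F)[C:7]1=[CH:4]CCC1>>CC[N:2]1[CH2:3][C@:7]2(C(F)(F)F)CCC[C@@H:4]2[O:6]1`. As drawn, from left to right, this step is a 1,3-dipolar cycloaddition of a nitrone to an alkene. The ring that holds the reacting double bond sits under the dipole's middle atom, and the group on that ring's reacting carbon points away from that atom.

Take the two partners in turn. The nitrone `[CH2:3]=[N+:2]([O-:6])CC` brings three of these atoms. C3 is a methylene end, double-bonded to N2. N2 carries the ethyl group and the formal plus charge. O6 is bonded to N2 and carries the formal minus charge. The alkene `FC(F)(F)[C:7]1=[CH:4]CCC1` brings the other two, with its double bond between C7 and C4. C7 carries the trifluoromethyl group, C4 carries one hydrogen, and both atoms belong to the carbon ring of the alkene.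

Now the other side of the arrow. The product `CC[N:2]1[CH2:3][C@:7]2(C(F)(F)F)CCC[C@@H:4]2[O:6]1` holds two rings that share one bond. Two new bonds form, C3-C7 and O6-C4. C3-N2 drops to a single bond, and C7-C4 drops to a single bond. N2 and O6 stay bonded to each other, the ethyl group stays on N2, and the trifluoromethyl group stays on C7. The formal charges on N2 and O6 are gone.

The drawings tell which bonds change; the rest comes from the calculation. The setting, unless another is named: electronic energy, B3LYP-D3(BJ)/def2-SVP, the gas phase, with a barrier measured from the complex of the two partners. Throughout, bond orders are Wiberg bond orders in the IAO basis and charges are IAO charges.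

Keep an eye on the pairs C3 and C7, and O6 and C4. The point at 26% of the stretch of the path in which the bonds change has an electronic energy at B3LYP-D3(BJ)/def2-SVP in the gas phase of 10.1 kcal/mol above the complex of the two partners, with 2.52 Å for C3-C7 (bond order 0.13), 2.30 Å for O6-C4 (0.15).

Where does the transition state lie? The transition state comes at 52% of the stretch of the path in which the bonds change, and judged by how far the bond changes have come, the transition state is early. How high is it? The calculation puts the climb at a 14.8 kcal/mol barrier at B3LYP-D3(BJ)/def2-SVP in the gas phase, in electronic energy, above the complex of the two partners. Beside it stands an 18.7 kcal/mol barrier at ωB97M-V/def2-TZVP//B3LYP-D3(BJ)/def2-SVP in the gas phase, in electronic energy, above the complex of the two partners.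

Which of the two new bonds has come further there, and do they change together or one after the other? At the transition state, O6-C4 and C3-C7 are about equally far along, and along the path C3-C7 and O6-C4 change together. Along the path the bonds change in one stage.

Look again at C3 and C7, and at O6 and C4, on the far side of the transition state. The point at 74% of the stretch of the path in which the bonds change has an electronic energy at B3LYP-D3(BJ)/def2-SVP in the gas phase of 7.2 kcal/mol above the complex of the two partners, with 1.90 Å for C3-C7 (bond order 0.71), 1.82 Å for O6-C4 (0.67).

The path goes on beyond the point at 74% of that stretch: the energy there is still 29.8 kcal/mol above the minimum at the product end of the path. The step has a reaction energy of -22.6 kcal/mol at B3LYP-D3(BJ)/def2-SVP in the gas phase, in electronic energy, between the minima at the two ends of the path.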